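The forecaster's first thought on seeing `O=CO` and `CNC` was that the reacting atoms would have to close a small ring to expel `[H][H]`. The labelled reaction, for my own reference, is `O=[CH:9]O.C[NH:8]C>>C[N:8](C)[C:9](=O)O.[H][H]`. Reading it off the drawing: C9-H9 breaks and N8-H8 breaks, while N8-C9 forms and H8-H9 forms. The other product is `CN(C)C(=O)O`, with the nitrogen now attached to the carboxyl carbon.

On the barrier, the forecaster reasoned that the orbital arrangement in such a ring would be unfavourable. It reasoned that expelling dihydrogen in this manner should cost a great deal of energy. Some help was expected from polarity: the forecaster pictured the carbonyl carbon as electrophilic and the amine nitrogen as a good nucleophile. The forecaster thought that H9 would leave with hydride character and that H8 would leave with proton character. Against this, the forecaster argued that the hydroxyl group would make the carbonyl carbon a poorer electrophile. It reasoned that a formyl hydrogen should be a reluctant hydride donor until the carbon had become roughly tetrahedral. A small stabilisation of the transition state from attractive contacts between the partners was also expected.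

On the geometry, the forecaster pictured the nitrogen as already largely attached to C9. The forecaster expected C9-H9 to be strongly stretched, since in its view the hydride would have to swing toward H8. The forecaster expected N8-H8 to be less changed but clearly lengthened. The forecaster judged the transition state to be late, because it thought that the carbon-hydrogen bond would be largely broken and that the dihydrogen fragment would be well developed.

Bond orders (Wiberg, IAO basis) and IAO charges are ours, at B3LYP-D3(BJ)/def2-SVP on the geometries of the RGD1 data set. The saddle point and the energies are that set's own: electronic energies at B3LYP-D3/TZVP in the gas phase, each side as the set optimised it, each molecule on its own. The set assigned the saddle point to this reaction with a trained classifier, and it reports no path followed from it at a DFT level.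

I take the geometry of the four-membered ring of reacting atoms one bond after the other. The breaking bond at carbon comes out with C9-H9 at 2.05 Å at the transition state, and the forecast of 1.65 Å for C9-H9 came out 0.40 Å too short. For the bond from nitrogen to its hydrogen, the optimised structure has N8-H8 at 1.08 Å. The forecast of 1.30 Å for N8-H8 came out 0.22 Å too long. The two forming bonds complete the ring, with N8-C9 at 1.57 Å and H8-H9 at 1.44 Å.

Next question for my notes: how far has each bond come in terms of bond order? For the breaking pair, C9-H9 has made 79% of its change in bond order, and N8-H8 has made 28% of its change in bond order. For the forming pair, N8-C9 has made 66% of its change in bond order, and H8-H9 has made 20% of its change in bond order. The dihydrogen fragment is thus less developed than the forecaster expected. Two comparisons worth keeping: at the transition state, C9-H9 is further along than N8-H8, and at the transition state, N8-C9 is further along than H8-H9. Averaging over the ring, the four forming and breaking bonds have made 48% of their change in bond order on average at the transition state. The spread among the four is expressed as a synchronicity of 0.66 at the transition state. As to where the saddle point sits between the two sides, the blind forecast that the transition state would be late does not hold: the transition state is central.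

Now the energies. Between the two sides the calculation finds a reaction energy of -8.3 kcal/mol. The way back carries a reverse barrier of 69.3 kcal/mol above the separate products. In the forward direction the saddle point stands at a barrier of 61.0 kcal/mol above the separate reactants, and the blind forecast of 78.0 kcal/mol for the barrier came out 17.0 kcal/mol too high.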